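`C/[C:9](C1OCCO1)=[S+:6]\[O-:8].FC(F)(F)[C:4]#[CH:5]>>C[C@@:9]1(C2OCCO2)[S:6][O:8][CH:5]=[C:4]1C(F)(F)F`

`C/[C:9](C1OCCO1)=[S+:6]\[O-:8].FC(F)[C:4]#[CH:5]>>C[C@@:9]1(C2OCCO2)[S:6][O:8][CH:5]=[C:4]1C(F)F`

Read from left to right, both reactions drawn here are of one class: each is a 1,3-dipolar cycloaddition of a sulfine (a thiocarbonyl oxide) to an alkyne.

Same in the trifluoromethyl member and the difluoromethyl member: the sulfine, and the atoms through which it meets the alkyne. The sulfine is a chain of three atoms, C9, S6 and O8, with C9 double-bonded to S6, a formal plus charge on S6 and a formal minus charge on O8. C9 also carries a methyl group and a dioxolane ring, a five-membered ring with two oxygens, attached through the carbon between those oxygens. The partner is a terminal alkyne: C4 triple-bonded to C5, with a hydrogen on C5.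

Two bonds form in each reaction: C9-C4 and O8-C5. No bond breaks as drawn. C9-S6 drops to a single bond, and C4-C5 is triple in the alkyne and double in the product.

The one change between the members is the group on C4: a trifluoromethyl group in the trifluoromethyl member, a difluoromethyl group in the difluoromethyl member, where a hydrogen stands in place of one fluorine. That group sits directly on a reacting atom: C4 is one end of the new C9-C4 bond.

Each product is a five-membered ring of C9, S6, O8, C5 and C4, with S6-O8 as a ring bond and C4-C5 as the ring's double bond. C9 is now a ring carbon holding the methyl group and the dioxolane ring, and C5 keeps its hydrogen.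

The numbers compared are electronic energies in the gas phase; each structure is the one optimised at B3LYP-D3(BJ)/def2-SVP, whatever the level of its energy; gaps of 1.0 kcal/mol or less are left uncalled; both members' barriers are counted from the separated molecules.

The trifluoromethyl member comes to a barrier of 8.7 kcal/mol at B3LYP-D3(BJ)/def2-SVP, the difluoromethyl member to one of 9.6 kcal/mol: 0.9 kcal/mol apart, and so too close to call.

For the trifluoromethyl member the barrier at ωB97M-V/def2-TZVP is 19.8 kcal/mol, for the difluoromethyl member it is 21.3 kcal/mol; the gap is 1.5 kcal/mol, and the lower barrier is the trifluoromethyl member's.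

The trifluoromethyl member's barrier moves by +11.1 kcal/mol from B3LYP-D3(BJ)/def2-SVP to ωB97M-V/def2-TZVP, the difluoromethyl member's by +11.7 kcal/mol; taken as the difluoromethyl member's barrier less the trifluoromethyl member's, the gap is +0.9 kcal/mol at B3LYP-D3(BJ)/def2-SVP and +1.5 kcal/mol at ωB97M-V/def2-TZVP, a move of 0.6 kcal/mol.

Taking the counted pairs of the class together, 613 pairs of 496 reactions, a gap moves by 0.5 kcal/mol in the median where a barrier moves by 10.3 kcal/mol (sizes alone), and by 1.1 kcal/mol or less in eight pairs of ten; taken over the 310 pairs whose gap is called at B3LYP-D3(BJ)/def2-SVP: the same order at ωB97M-V/def2-TZVP in 240, the other order in none, too close to call in 70; the class's count takes in this pair too.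

For a further pair of this class, the gap at B3LYP-D3(BJ)/def2-SVP carries over to ωB97M-V/def2-TZVP as it is, within 1.1 kcal/mol in eight cases of ten; a barrier by itself moves by 10.3 kcal/mol in the median, at least twice as far as a gap (0.5 kcal/mol); none of these numbers says how accurate either level is.

This pair's gap moves by 0.6 kcal/mol, within the allowance of 1.1 kcal/mol; the order of the two is too close to call at B3LYP-D3(BJ)/def2-SVP and called at ωB97M-V/def2-TZVP, with the trifluoromethyl member the lower.

How often such an estimate holds was counted on some computed cases of the class; for further cases it may hold less often.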